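The ring of atoms in which the bonds change is assembled from the two molecules of this reaction: `Fc1cccc([N:4]=[N+:5]=[N-:2])c1.C[C:8]1=[CH:3]C1>>C[C@@:8]12C[C@@H:3]1[N:4](c1cccc(F)c1)[N:5]=[N:2]2`. The step drawn here, read from left to right, is a 1,3-dipolar cycloaddition of an azide to an alkene. At the saddle point the reacting atoms N2, N5, N4, C3 and C8 form a ring of five atoms.

One molecule is an aryl azide. Its three nitrogen atoms stand in a chain: N4 is bonded to a benzene ring, N5 is the central atom and carries a formal positive charge, and N2 is the terminal atom and carries a formal negative charge. The benzene ring also bears a fluorine atom, meta to the carbon that holds N4. The other molecule is a cyclopropene. Its three-membered ring consists of C8, C3 and an unlabelled methylene carbon, and C3-C8 is the double bond of that ring. C8 bears a methyl group and C3 bears one hydrogen atom.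

Two new bonds form, N4-C3 and N2-C8. In the same step, C3-C8 drops to a single bond, and N4-N5 drops to a single bond. N2-N5 is drawn as a double bond on both sides of the arrow, and the drawn product carries no formal charge on N5 or N2.

The new ring of the product is a triazoline, and it shares C3-C8 with the three-membered ring. C8 now bears N2 beside its methyl group, C3 bears N4 beside its hydrogen atom, and N4 bears the aryl group. Both C3 and C8 are drawn with a defined configuration.

Counted from the separated molecules; in this class two molecules meet at the saddle point; all at B3LYP-D3(BJ)/def2-SVP in the gas phase, the geometries and harmonic frequencies too. Added here is the change in zero-point energy, the energy that a molecule's vibrations keep even at absolute zero. The barrier goes from 9.8 kcal/mol in electronic energy to 10.6 kcal/mol with zero-point energy: by +0.8 kcal/mol. Four in five of 470 counted reactions of the class show a correction from +0.9 kcal/mol to +1.4 kcal/mol, median +1.1 kcal/mol. Adding 1.1 kcal/mol to the electronic barrier of each of these reactions gave the one with zero-point energy to within 0.3 kcal/mol in at least four cases in five: the margin to keep. This reaction's own sum, 10.9 kcal/mol, misses the computed 10.6 kcal/mol by 0.3 kcal/mol: inside the margin.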